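How high does the energy climb before the two ends of this chain join?

The step as drawn is `Fc1c(F)c(F)c([C:6](/[CH:8]=[CH:9]\[CH:11]=[CH2:4])=[CH:1]/[CH:7]=[CH2:2])c(F)c1F>>Fc1c(F)c(F)c([C:6]2=[CH:8]/[CH:9]=[CH:11]\[CH2:4][CH2:2]/[CH:7]=[CH:1]\2)c(F)c1F`. The step drawn here, read from left to right, is an 8 pi electrocyclic ring closure of an octatetraene. The overall barrier would be counted from the lowest conformer of the tetraene; the reactant end of the computed path is a coiled form of the chain that lies above that conformer, so a height counted from that end is smaller and is not the overall barrier of the reaction.

Which bonds have to change? The one bond that forms is C4-C2, between the two methylene ends of the chain. The bonds C4-C11, C9-C8, C6-C1 and C7-C2 drop to single bonds, while C11-C9, C8-C6 and C1-C7 rise to double bonds. The product carries an eight-membered ring. The pentafluorophenyl group sits on C6, inside the chain and away from both methylene ends.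

How close do the two ends come at the top of the path? The optimised structure has C4-C2 at 2.35 Å at the transition state, and the finished ring has C4-C2 at 1.53 Å at the product end of the path.

What about the electrons in the new bond: how far has it come at that point? From here on, the charges are IAO charges and the bond orders are of Wiberg's kind, in the IAO basis, at B3LYP-D3(BJ)/def2-SVP. In the calculation, C4-C2 stands at 28% of its change in bond order at the transition state, with C4-C2 with a bond order of 0.29. The transition state is early.

And the bonds along the chain, where double and single bonds trade places? The two outer bonds of the chain appear as C4-C11 with a bond order of 1.56 at the transition state and C7-C2 with a bond order of 1.56. The two inner bonds that start out double appear as C9-C8 with a bond order of 1.52 and C6-C1 with a bond order of 1.47. The three bonds that link these four stand as C11-C9 with a bond order of 1.32, C8-C6 with a bond order of 1.30 and C1-C7 with a bond order of 1.33.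

Does charge pile up on either end as they meet? The open chain has -0.26 e on C4 at the reactant end of the path and -0.25 e on C2. The saddle point has -0.24 e on C4 at the transition state and -0.24 e on C2.

How high, then, is the climb? For the energies, energies are given in electronic energy at ωB97M-V/def2-TZVP//B3LYP-D3(BJ)/def2-SVP in the gas phase and a barrier is counted from the minimum at the reactant end of the path, unless something else is named. The calculation gives a 7.2 kcal/mol barrier above the minimum at the reactant end of the path, in electronic energy at ωB97M-V/def2-TZVP//B3LYP-D3(BJ)/def2-SVP in the gas phase.

Where does the step end, once the ring has closed? The path closes with a -25.3 kcal/mol reaction energy between the minima at the two ends of the path, in electronic energy at ωB97M-V/def2-TZVP//B3LYP-D3(BJ)/def2-SVP in the gas phase.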